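Notes to self: the bonds to make and break, by atom label, start from this drawing: `[BH3-:9][NH3+:1].FC[CH:4]=[O:7]>>[BH2:9][NH2:1].FC[CH2:4][OH:7]`. As drawn, from left to right, this step is a transfer of two hydrogens from an amine borane to a carbonyl group.

Bonds to make: H1-O7 and H9-C4. Bonds to break: H1-N1 and B9-H9. That is two made and two broken, and each of the four has a hydrogen at one end.

Now the left side, one molecule at a time. The amine borane is `[BH3-:9][NH3+:1]`. B9 and N1 are joined by a single bond. B9 carries three hydrogens and a formal minus charge, N1 carries three hydrogens and a formal plus charge, and the molecule as a whole is neutral. Two of the six hydrogens react: H9 on B9 and H1 on N1. The other four stay put, two on each of these atoms.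

The partner is fluoroacetaldehyde, `FC[CH:4]=[O:7]`. C4 is double-bonded to O7 and carries one hydrogen of its own. Its remaining bond goes to an unlabelled carbon that bears the fluorine and two hydrogens, and neither that carbon nor the fluorine has a bond that changes. O7 is bonded to C4 alone.

Each hydrogen crosses to a different atom of the partner: H1 from N1 to O7, H9 from B9 to C4. C4-O7 drops to a single bond. B9-N1 is drawn single on both sides.

New in the alcohol `FC[CH2:4][OH:7]` are a second hydrogen on C4 and a hydroxyl group at O7. In `[BH2:9][NH2:1]`, B9 and N1 bear two hydrogens each and no formal charges.

Gas phase, electronic energies, barriers from the complex of the two partners; the geometries come from B3LYP-D3(BJ)/def2-SVP. From the separated molecules this step's barrier at B3LYP-D3(BJ)/def2-SVP reads -3.7 kcal/mol: the minus sign means that the saddle point lies below them; they first bind to a complex 10.9 kcal/mol below them, and from that complex the barriers here are counted. Keep basis-set superposition in mind: with a double-zeta basis, partners that sit close use each other's basis functions, so the complex and the saddle point both come out a few kcal/mol too low relative to the separated molecules. This step's barrier is 7.2 kcal/mol at B3LYP-D3(BJ)/def2-SVP and 11.4 kcal/mol at ωB97M-V/def2-TZVP: it moves by +4.2 kcal/mol. The class's own record, 155 steps computed alike: a median move of +3.4 kcal/mol, eight of ten from +2.4 kcal/mol to +4.3 kcal/mol: this step lies inside that span. The barrier at B3LYP-D3(BJ)/def2-SVP with the class's median added came within 1.0 kcal/mol of the barrier at ωB97M-V/def2-TZVP in eight of ten or more of these steps: allow for as much on a next step of the class. On this step itself 7.2 kcal/mol with the median added gives 10.6 kcal/mol, 0.8 kcal/mol from the 11.4 kcal/mol at ωB97M-V/def2-TZVP: within that allowance; with nothing added the two barriers lie 4.2 kcal/mol apart; this step is one of the 155 steps counted.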